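Let us begin with what stands on the board. The diene `Br/[CH:7]=[CH:2]/[CH:8]=[CH2:9]` has a bromine on its end carbon C7, and its other end, C9, is a bare methylene. The dienophile `N#C[C:4](C#N)=[CH2:6]` has both cyano groups on C4, and its other carbon, C6, is again a bare methylene. Each partner thus has one end that carries substituents and one end that carries none, and there are two ways of joining them.

On the ortho path we draw `Br/[CH:7]=[CH:2]/[CH:8]=[CH2:9].N#C[C:4](C#N)=[CH2:6]>>N#C[C:4]1(C#N)[C@H:7](Br)[CH:2]=[CH:8][CH2:9][CH2:6]1`. Here C9-C6 forms and C7-C4 forms. The bromine-bearing carbon and the carbon with the two cyano groups end up as neighbours in `N#CC1(C#N)CCC=C[C@H]1Br`. On the meta path we draw `Br/[CH:7]=[CH:2]/[CH:8]=[CH2:9].N#C[C:4](C#N)=[CH2:6]>>N#C[C:4]1(C#N)[CH2:9][CH:8]=[CH:2][C@H:7](Br)[CH2:6]1`. Here C9-C4 forms and C7-C6 forms, and in `N#C[C:4]1(C#N)[CH2:9][CH:8]=[CH:2][C@H:7](Br)[CH2:6]1` the methylene C6 stands between C7 and C4. Each product is a six-membered ring with one carbon-carbon double bond, and on both paths C8-C2 rises to a double bond while C7-C2, C8-C9 and C4-C6 drop to single bonds.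

What would one expect from these structures alone? The forecaster reasoned that the empty orbital of the dienophile would be dominated by C6. It reasoned that the bromine would act as a weak lone-pair donor, and that this would enlarge the coefficient at C9 in the filled orbital of the diene. The forecaster argued that C9 should pair with C6, and that this pairing would put the bromine-bearing carbon beside the dicyano carbon. The forecaster judged that the meta path would force a poorly matched bond onto C7. The forecaster thought that the inductive pull of the bromine would dampen the discrimination between the paths. The forecaster expected that the ortho transition state would lie below the meta one, and it guessed a size for the gap.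

Energies are given in electronic energy at ωB97M-V/def2-TZVP//B3LYP-D3(BJ)/def2-SVP in the gas phase and a barrier is counted from the separated molecules, unless something else is named. The blind forecast that the ortho path would have the lower barrier holds: the barrier in electronic energy above the separated molecules at ωB97M-V/def2-TZVP//B3LYP-D3(BJ)/def2-SVP in the gas phase on the meta path, 15.6 kcal/mol, is higher than that on the ortho path, 13.8 kcal/mol. For the gap itself, the blind forecast of 2.0 kcal/mol for the gap by which the ortho path would lie below the other, both barriers taken in electronic energy above the separated molecules at ωB97M-V/def2-TZVP//B3LYP-D3(BJ)/def2-SVP in the gas phase, came out 0.2 kcal/mol too large, which counts as a hit.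

Now we walk each path to its saddle point, and on both the reacting atoms form a ring of six atoms. By bond order is meant the Wiberg bond order in the IAO basis, at B3LYP-D3(BJ)/def2-SVP. What do the two new bonds look like on the ortho path? The saddle point there shows C9-C6 at 2.00 Å and C7-C4 at 2.77 Å at the ortho transition state. At the ortho transition state, C7-C4 is less advanced than C9-C6. How far have the two bonds come? The two forming bonds have made 31% of their change in bond order on average at the ortho transition state, and alongside this we note a synchronicity of 0.46 at the ortho transition state.

We put the same questions to the meta path. Its saddle point shows C9-C4 at 2.53 Å and C7-C6 at 2.04 Å at the meta transition state. At the meta transition state, C9-C4 is less advanced than C7-C6. The two forming bonds have made 35% of their change in bond order on average at the meta transition state, and alongside this we note a synchronicity of 0.65 at the meta transition state.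

Now we set the two paths next to each other on the board. The ortho path is favoured over the meta path, of the paths computed, and the barrier in electronic energy above the separated molecules at ωB97M-V/def2-TZVP//B3LYP-D3(BJ)/def2-SVP in the gas phase of the meta path lies 1.8 kcal/mol above that of the ortho path.

What sets the two saddle points apart? We take the progress of the forming bonds, path against path. The mean share of their change in bond order that the two forming bonds have made at the ortho transition state, 31%, and that at the meta transition state, 35%, are about the same. Next comes the balance between the two bonds within each saddle point. The synchronicity at the ortho transition state, 0.46, is smaller than that at the meta transition state, 0.65. And where do the saddle points stand along their paths? The transition state is early in both paths.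

We still have the two products to look at. The reaction energy in electronic energy between the separate, relaxed molecules of the two sides at ωB97M-V/def2-TZVP//B3LYP-D3(BJ)/def2-SVP in the gas phase on the meta path, -47.3 kcal/mol, is lower than that on the ortho path, -45.1 kcal/mol.

One more pair of barriers belongs on the board, taken at the level of the geometries. The barrier in electronic energy above the separated molecules at B3LYP-D3(BJ)/def2-SVP in the gas phase on the ortho path, 6.0 kcal/mol, is lower than that on the meta path, 9.3 kcal/mol.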